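How close did a forecast made from the structures alone come to the calculation on this step?

Let us begin with what the forecaster could see, and what it could not. It could see the structures, the bonds that change, the level, the medium and what was asked. It could see no number of the calculation. Here is the step as drawn, with labels on the reacting atoms: `C/[C:3]([CH3:8])=[C:7](\c1cccc(C#N)c1)[CH:1]=[O:9]>>C[C:3](=[CH2:8])/[C:7](c1cccc(C#N)c1)=[CH:1]\[OH:9]`

As drawn, from left to right, this step is a [1,5] sigmatropic shift of hydrogen from a methyl group, cis to the carbonyl group, to the oxygen of an enone or enal, giving a dienol.

Read the left side with me, atom by atom. C3 carries two methyl groups, and C8 is the carbon of the one that gives up H8. C3 is double-bonded to C7. C7 carries the cyanophenyl ring and C1, and C1 is the aldehyde carbon, double-bonded to O9. Now read the right side. The former H8 sits on O9, C8 is a methylene end on C3, and C7 is double-bonded to C1. So H8-C8 breaks and H8-O9 forms. Meanwhile C8-C3 rises to a double bond, C7-C1 rises to a double bond, C3-C7 drops to a single bond and C1-O9 drops to a single bond.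

From there the forecaster went on to the barrier. The forecaster reasoned that nothing in this molecule offers strong polar assistance to the shift. It thought that the cyanophenyl ring on C7 should stabilize the transition state only modestly. It judged that the remote cyano group would do little here. The forecaster concluded that the barrier should be typical of hydrogen migrations in conjugated chains.

Next it turned to the shape of the transition state. The forecaster reasoned that the dienol should be less stable than the conjugated aldehyde. It expected the step to be endothermic, and it expected the transition state to sit past the midpoint. It expected H8-C8 to be stretched at that point, and it expected H8-O9 to be already short. The forecaster concluded that the transition state would be late.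

Now we can open the calculation, and one convention comes with it: the level is PBE0-D3(BJ)/def2-TZVP//B3LYP-D3(BJ)/def2-SVP in the gas phase, the energies are given in electronic energy and a barrier is counted from the reactant at its lowest located minimum, unless something else is named. For the balance between the two ends of the step, the calculation gives a reaction energy of 6.0 kcal/mol between the reactant and the product, each at its lowest located minimum, in electronic energy at PBE0-D3(BJ)/def2-TZVP//B3LYP-D3(BJ)/def2-SVP in the gas phase. The climb to the transition state comes out as a barrier that comes to 24.2 kcal/mol above the reactant at its lowest located minimum, in electronic energy at PBE0-D3(BJ)/def2-TZVP//B3LYP-D3(BJ)/def2-SVP in the gas phase. The blind forecast of 36.0 kcal/mol for the barrier in electronic energy above the reactant at its lowest located minimum at PBE0-D3(BJ)/def2-TZVP//B3LYP-D3(BJ)/def2-SVP in the gas phase lies 11.8 kcal/mol over the calculated value.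

Let us stay at that transition state and look at the moving hydrogen. The path has a single stage, and the saddle point on it has a single imaginary frequency of 1737i cm-1. Of the stretching of the two forming and breaking bonds in the imaginary mode, H8-O9 makes up 54%.

Take the bond that breaks. The optimised structures have an H8-C8 distance of 1.10 Å at the reactant end of the path and an H8-C8 distance of 1.39 Å at the transition state. The forecast of 1.42 Å for H8-C8 is 0.03 Å longer than the calculated value and counts as a hit.

Then take the bond that forms, reading the path from its far end. Here the computed structures have an H8-O9 distance of 0.97 Å at the product end of the path and an H8-O9 distance of 1.25 Å at the transition state. The forecast of 1.22 Å for H8-O9 is 0.03 Å shorter than the calculated value and counts as a hit.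

Lengths are one measure, and electrons give us another. The charges are IAO charges and the bond orders are of Wiberg's kind, in the IAO basis, at B3LYP-D3(BJ)/def2-SVP. Start with the atoms around the moving hydrogen. The calculation has H8 with a charge of 0.16 e at the reactant end of the path and H8 with a charge of 0.27 e at the transition state. The atom it leaves shows C8 with a charge of -0.39 e at the reactant end of the path and C8 with a charge of -0.45 e at the transition state, and the atom it reaches shows O9 with a charge of -0.40 e at the reactant end of the path and O9 with a charge of -0.41 e at the transition state.

Now go round the chain bond by bond. The saddle point has a bond order of 1.39 for C8-C3 and a bond order of 1.30 for C3-C7. Then come a bond order of 1.36 for C7-C1 and a bond order of 1.45 for C1-O9.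

The two bonds to the hydrogen come next, with a bond order of 0.43 for H8-C8 and a bond order of 0.41 for H8-O9. H8-C8 has made 55% of its change in bond order, and H8-O9 has made 50% of its change in bond order. The two forming and breaking bonds have made 53% of their change in bond order on average. H8-C8 and H8-O9 are about equally far along at the transition state, and the structure has a synchronicity of 0.96 at the transition state.

On the position of the saddle point along the path, the blind forecast that the transition state would be late does not hold: the transition state is central.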